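Reading `COC(=O)[CH:2]=[N+:3]=[N-:5].c1coc([C:7]#[N:4])n1>>COC(=O)[C@@H:2]1[N:3]=[N:5][N:4]=[C:7]1c1ncco1` from left to right, the bonds to make are C2-C7 and N5-N4, and no bond breaks. As drawn, from left to right, this step is a 1,3-dipolar cycloaddition of a diazo compound to a nitrile.

The diazo partner, `COC(=O)[CH:2]=[N+:3]=[N-:5]`, is methyl diazoacetate. Its reacting carbon, C2, carries one hydrogen and the methyl ester group, and it is double-bonded to N3, the middle nitrogen, which bears the formal plus charge. N5 is the end nitrogen and bears the formal minus charge. The nitrile partner, `[N:4]#[C:7]c1ncco1`, has a cyano group whose carbon, C7, is triple-bonded to N4. C7 is attached to an oxazole ring, at the ring carbon that stands between the ring oxygen and the ring nitrogen. The oxazole ring carries no reacting atom.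

Carbon meets carbon and nitrogen meets nitrogen: the diazo carbon C2 bonds to the nitrile carbon C7, and the end nitrogen N5 bonds to the nitrile nitrogen N4. C2-N3 drops to a single bond, and C7-N4 drops to a double bond. In the transition state the ester carbonyl group is s-trans to the reacting C2-N3 double bond, and at that saddle point C2, N3, N5, N4 and C7 make a ring of five atoms.

The product, `COC(=O)[C@@H:2]1[N:3]=[N:5][N:4]=[C:7]1c1ncco1`, holds a new ring of three nitrogens and two carbons, and the formal charges are gone. C2 now bears its hydrogen, the ester group, N3 and C7, while C7 bears the oxazole ring.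

Gas phase, electronic energies, barriers from the separated molecules; the geometries come from B3LYP-D3(BJ)/def2-SVP. Between B3LYP/def2-SVP and B3LYP-D3(BJ)/def2-SVP this step's barrier moves by -6.4 kcal/mol: from 24.1 kcal/mol to 17.7 kcal/mol. The 44 steps of its class computed alike show -6.6 kcal/mol in the median for that change, eight of ten between -8.7 kcal/mol and -5.2 kcal/mol: this step lies inside that span. Add the class's median to a barrier at B3LYP/def2-SVP: in eight of ten or more of these steps the sum lay within 2.1 kcal/mol of the barrier at B3LYP-D3(BJ)/def2-SVP; on a next step of the class allow for as much. This step's own sum, 17.5 kcal/mol, misses its barrier at B3LYP-D3(BJ)/def2-SVP by 0.2 kcal/mol: within the allowance; taken as it is, the barrier at B3LYP/def2-SVP misses that at B3LYP-D3(BJ)/def2-SVP by 6.4 kcal/mol; this step is itself among the 44 steps counted.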